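`CC[N:9]=[N+:2]=[N-:7].C[C:5]1=[CH:8]C1>>CC[N:9]1[N:2]=[N:7][C@:5]2(C)C[C@H:8]12`

`Cc1ccc([N:9]=[N+:2]=[N-:7])cc1.C[C:5]1=[CH:8]C1>>Cc1ccc([N:9]2[N:2]=[N:7][C@@:5]3(C)C[C@@H:8]23)cc1`

Taken from left to right as drawn, each of the two reactions is a 1,3-dipolar cycloaddition of an azide to an alkene.

One change separates the two structures: the group on N9 is ethyl in the ethyl member and 4-methylphenyl in the 4-methylphenyl member. Left-hand side, in both members: two molecules. One is an azide, a chain of N9, N2 and N7 with a formal positive charge on N2 and a formal negative charge on N7. The other is a cyclopropene with a ring double bond between C5 and C8 and a methyl group on C5. Right-hand side: one neutral molecule, where a five-membered ring of N9, N2, N7, C5 and C8 shares the C8-C5 bond with the three-membered carbon ring. The right-hand side has two bonds that the left-hand side lacks: N9-C8 and N7-C5. No bond breaks. C8-C5 drops to a single bond, and so does N9-N2.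

The changed group is bonded directly to N9, an atom whose bonds change. On the left it stands at the end of the azide chain; on the right it is on the ring nitrogen bonded to N2 and C8. In the 4-methylphenyl member, N9 holds a benzene ring carbon, and the methyl group of that ring stands opposite this carbon, further off.

Which member has the lower, that is the more negative, reaction energy is said only for differences above 1.0 kcal/mol; only the kind of energy changes; level and medium stay B3LYP-D3(BJ)/def2-SVP and the gas phase; one definition serves both members: right-hand side less left-hand side, taken between the separate, relaxed molecules of the two sides; reactants and products keep the structures optimised at B3LYP-D3(BJ)/def2-SVP, where their harmonic frequencies are computed as well; in the free energies the temperature is 298.15 K and each molecule is an ideal gas at 1 atm; both reactions join two molecules into one; the entropy lost with the free motion of two molecules enters only the free energy, with a plus sign.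

The reaction energies in electronic energy are -52.6 kcal/mol (the ethyl member) and -52.3 kcal/mol (the 4-methylphenyl member); neither is named as the lower, since 0.3 kcal/mol is too close to call.

In free energy the ethyl member shows a reaction energy of -34.7 kcal/mol, the 4-methylphenyl member one of -33.3 kcal/mol: the ethyl member is lower in reaction energy by 1.4 kcal/mol.

On paper, the 4-methylphenyl member's reaction forwards and the ethyl member's backwards add up to an exchange, whose energy is the 4-methylphenyl member's reaction energy less the ethyl member's.

Between electronic energy and free energy the shifts in reaction energy are +17.9 kcal/mol for the ethyl member, +19.0 kcal/mol for the 4-methylphenyl member; the difference between the two changes by 1.1 kcal/mol, from +0.3 kcal/mol to +1.4 kcal/mol.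

For 490 counted pairs from 505 reactions of the class, the median sizes are 17.6 kcal/mol for the shift of a reaction energy and 0.4 kcal/mol for the change of a difference; in eight pairs out of ten the change stays at 0.7 kcal/mol or less; of 350 pairs with a lower member in electronic energy, that member is still the lower in free energy in 320, the other one in 1, and the call is too close in 29; the pairs counted for the class include this pair.

If a further pair from the class is to be judged, estimate the difference in free energy by the one in electronic energy; eight times out of ten the two lie within 0.7 kcal/mol; the lower member stays the lower in 320 of 350 pairs that can be ranked; for a single reaction energy the median shift is 17.6 kcal/mol: at least twice a difference's 0.4 kcal/mol; the 0.7 kcal/mol reflects how the differences scatter, not how accurate the harmonic treatment is.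

This pair's own difference changes by 1.1 kcal/mol between the two settings, outside the rule's 0.7 kcal/mol; and a ranking is possible in free energy (the ethyl member lower) but not in electronic energy.

How often such an estimate holds was counted on some computed cases of the class; for further cases it may hold less often.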